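Which bonds change in the step `C1CC([C:4]([CH:7]=[C:10]=[O:2])=[O:5])C1.CO[C:8]#[CH:3]>>CO[c:8]1[o:5][c:4](C2CCC2)[cH:7][c:10](=[O:2])[cH:3]1`, and between which atoms?

The step drawn here, read from left to right, is a [4+2] cycloaddition of an alpha-oxoketene with an alkyne to a 4H-pyran-4-one.

Two bonds have to be made, O5-C8 and C10-C3, and none has to be broken. The alpha-oxoketene supplies a chain of four atoms to the new ring: O5 is double-bonded to C4, C4 is single-bonded to C7, and C7 is double-bonded to C10. C10 is also double-bonded to O2, C7 carries a hydrogen, and C4 carries a cyclobutyl group. The alkyne, methoxyethyne, supplies the other two ring atoms: C8 carries the methoxy group, C3 carries a hydrogen, and a triple bond joins them. The new bond O5-C8 links the oxygen of the alpha-oxoketene to the methoxy-bearing carbon, and the new bond C10-C3 links the central ketene carbon to the hydrogen-bearing alkyne carbon. C4-C7 rises to a double bond. O5-C4 drops to a single bond, and so does C7-C10. C8-C3 drops from a triple to a double bond. The ring of the product has six atoms, five carbons and the oxygen O5.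

The level is B3LYP-D3(BJ)/def2-SVP throughout, and the kind of energy is electronic; every structure stays as optimised in the gas phase; a solvent model changes the energy alone; each barrier stands above the separated molecules. The barrier of this step is 2.9 kcal/mol in the gas phase, 6.1 kcal/mol in a conductor-like polarizable continuum model of acetonitrile, a shift of +3.2 kcal/mol with the change of medium. Taking the 277 counted steps of the class together, the median of the shifts is +2.6 kcal/mol, and +1.4 kcal/mol to +3.3 kcal/mol is the span of eight in ten; this step belongs to those counted and lies within that span. Should a further step of the class come up, add 2.6 kcal/mol to its barrier in the gas phase to estimate the one in the conductor-like model of acetonitrile; that estimate has a margin of 1.2 kcal/mol (so far does the span reach from its median); the margin speaks of the shift alone and leaves open whether the continuum model is right. On the present step 2.9 kcal/mol plus 2.6 kcal/mol comes out at 5.5 kcal/mol, and the calculation in the conductor-like model of acetonitrile has 6.1 kcal/mol, so that 0.6 kcal/mol lies between the two, inside the margin; had nothing been added, 3.2 kcal/mol would lie between the two. This step's gas-phase barrier is better taken from ωB97M-V/def2-TZVP, which on the same geometries gives 10.0 kcal/mol.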